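Let us put the two reactants on the board, `C[CH2:7][C:2](O)(O)[OH:8]` and `O=[C:9]=[O:1]`, and ask what somebody sees who has only these drawings and the products `O[C:2](O)=[O:8]` and `C[CH2:7][C:9](=O)[OH:1]`. The forecaster thought at once of a cyclic transfer in a ring of six atoms. It pictured the ethyl group handed over through its methylene carbon while a hydroxyl hydrogen changes oxygens.

We can read the bookkeeping off the drawings ourselves. C7-C9 forms and O1-H8 forms. C7-C2 breaks and H8-O8 breaks. In the product carbonic acid, C2-O8 rises to a double bond. In the product propanoic acid, C9-O1 drops to a single bond.

Now the reasoning toward the barrier. The forecaster reasoned that the saturated carbon would have to be attacked from the front and would become five-coordinate, with poor overlap to both of its partners. It argued that breaking an unactivated carbon-carbon single bond in this manner should be costly, and that bending carbon dioxide should cost something on top. The forecaster thought the two remaining hydroxyl groups might help by stabilising cationic character at the orthoacid carbon, and it thought the proton transfer might support the electron flow. Even with that help a very high barrier was expected.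

On the look of the transition state, the forecaster reasoned from the balance of bonds traded on the two sides. It judged that neither side should have a clear energetic advantage, and it concluded that the transition state should be central.

On the lengths, both partial bonds at the migrating carbon were expected to be long. For the proton, the forecaster argued that the donor oxygen should become more acidic as cationic character builds up next to it, and that the accepting oxygen should become basic only once its carbon has begun to bond. It therefore expected the hydrogen to be partly transferred, with its old bond visibly stretched.

That is the forecast in full, and we turn to the calculation.

Bond orders (Wiberg, IAO basis) and IAO charges are ours, at B3LYP-D3(BJ)/def2-SVP on the geometries of the RGD1 data set. The saddle point and the energies are that set's own: electronic energies at B3LYP-D3/TZVP in the gas phase, each side as the set optimised it, each molecule on its own. The set assigned the saddle point to this reaction with a trained classifier, and it reports no path followed from it at a DFT level.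

We begin at the migrating carbon, where the optimised saddle point has C7-C9 measuring 2.06 Å at the transition state. For this new carbon-carbon contact, the forecast of 2.10 Å for C7-C9 is 0.04 Å longer than the calculated value and counts as a hit. The old bond of the same carbon appears as C7-C2 measuring 2.34 Å. In bond orders we find C7-C9 with a bond order of 0.41 and C7-C2 with a bond order of 0.31.

Next the hydrogen. The same structure shows H8-O8 measuring 1.02 Å and O1-H8 measuring 1.57 Å. As to the old oxygen-hydrogen bond: the forecast of 1.20 Å for H8-O8 is 0.18 Å longer than the calculated value. The bond orders speak to the same pair of contacts: the bond order of H8-O8 at the transition state, 0.67, is larger than that of C7-C2, 0.31, and the bond order of O1-H8 at the transition state, 0.17, is smaller than that of C7-C9, 0.41.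

How far has each of the four bonds come? At the carbon, C7-C2 has made 67% of its change in bond order at the transition state, and C7-C9 has made 43% of its change in bond order. At the hydrogen, H8-O8 has made 22% of its change in bond order, and O1-H8 has made 20% of its change in bond order. Setting carbon against hydrogen, at the transition state, C7-C2 is further along than H8-O8, and at the transition state, O1-H8 is less advanced than C7-C9. The two bonds that only change their order stand as C2-O8 with a bond order of 1.21 at the transition state and C9-O1 with a bond order of 1.59. On average the four forming and breaking bonds stand at 38% of their change in bond order. The blind forecast that the transition state would be central does not hold: the saddle point is early.

What remains on the board are the energies. Between the two sides the data set has a reaction energy that comes to 10.1 kcal/mol. For the back reaction there is a 59.7 kcal/mol reverse barrier above the separate products. In the forward direction the calculation finds a barrier of 69.8 kcal/mol above the separate reactants. On that height, the blind forecast of 82.0 kcal/mol for the barrier lies 12.2 kcal/mol over the calculated value. A second calculation, at the more reliable ωB97M-V/def2-TZVP//B3LYP-D3(BJ)/def2-SVP and with each molecule at its lowest located minimum, gives this step a reaction energy of -2.4 kcal/mol. In electronic energy the step is therefore downhill, not uphill.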